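Notes to self on the cycloaddition `F[C:1]([CH:2]=[CH2:4])=[CH2:9].C/[CH:3]=[CH:8]/C=O>>C[C@@H:3]1[CH2:4][CH:2]=[C:1](F)[CH2:9][C@H:8]1C=O`. Start with what sits where. In the diene `F[C:1]([CH:2]=[CH2:4])=[CH2:9]` the fluorine is on C1, an inner carbon of the four-carbon chain C4, C2, C1, C9; the two ends, C4 and C9, are plain methylene groups. In the other partner `C/[CH:3]=[CH:8]/C=O` the double bond C3-C8 carries a methyl group on C3 and the aldehyde group on C8.

Bond bookkeeping from the drawings. C4-C3 forms and C9-C8 forms, two new bonds that tie the ends of the diene to the two alkene carbons. C4-C2 drops to a single bond, C1-C9 drops to a single bond, and C3-C8 drops to a single bond. C2-C1 rises to a double bond, so the fluorine ends up on a ring double bond in `C[C@@H:3]1[CH2:4][CH:2]=[C:1](F)[CH2:9][C@H:8]1C=O`, with the aldehyde-bearing C8 next to C9 and the methyl-bearing C3 next to C4.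

At the saddle point the reacting atoms form a ring of six atoms, the diene is s-cis, and the approach is exo. All geometries were optimised at B3LYP-D3(BJ)/def2-SVP in the gas phase; any other level here is a single point on those structures.

Convention for what comes next: unless something else is named, an energy here is an electronic energy at B3LYP-D3(BJ)/def2-SVP in the gas phase, and a barrier is counted from the separated molecules.

How high is the barrier at the geometry's own level? The saddle point comes with a 14.3 kcal/mol barrier in electronic energy above the separated molecules at B3LYP-D3(BJ)/def2-SVP in the gas phase. Across the whole step the same level has a -41.1 kcal/mol reaction energy in electronic energy between the separate, relaxed molecules of the two sides at B3LYP-D3(BJ)/def2-SVP in the gas phase.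

What number comes out for the same functional name and basis set when the D3(BJ) label is absent? There I get a 24.0 kcal/mol barrier in electronic energy above the separated molecules at B3LYP/def2-SVP//B3LYP-D3(BJ)/def2-SVP in the gas phase, alongside a -32.0 kcal/mol reaction energy in electronic energy between the separate, relaxed molecules of the two sides at B3LYP/def2-SVP//B3LYP-D3(BJ)/def2-SVP in the gas phase. For the shift: set against B3LYP-D3(BJ)/def2-SVP, B3LYP/def2-SVP//B3LYP-D3(BJ)/def2-SVP raises the barrier, counted from the separated molecules, by 9.7 kcal/mol, both in electronic energy in the gas phase.

And the third level? The single points yield a 21.4 kcal/mol barrier in electronic energy above the separated molecules at ωB97X-D/def2-TZVP//B3LYP-D3(BJ)/def2-SVP in the gas phase, and for the step as a whole a -41.6 kcal/mol reaction energy in electronic energy between the separate, relaxed molecules of the two sides at ωB97X-D/def2-TZVP//B3LYP-D3(BJ)/def2-SVP in the gas phase. As for the shift, set against B3LYP-D3(BJ)/def2-SVP, ωB97X-D/def2-TZVP//B3LYP-D3(BJ)/def2-SVP raises the barrier, counted from the separated molecules, by 7.2 kcal/mol, both in electronic energy in the gas phase.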